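The bonds of this step change in a ring of four reacting atoms at the saddle point, and the step as drawn is `CO[CH:8]([OH:1])[NH:2][C:3](C)=O>>C[C:3](=O)[OH:1].[H]/[N:2]=[CH:8]\OC`. A carbon-oxygen bond forms, a carbon-nitrogen bond breaks, a carbon-oxygen bond breaks and a carbon-nitrogen single bond becomes a double bond: this pattern the step shares with the other members of its class, steps that start from one molecule, all from two public data sets, all recomputed at one level. For the class it counts which bonds change and which of them share an atom, nothing else in the molecule; no member has more than 10 non-hydrogen atoms. The reactant is an acetamide with a substituent on its nitrogen. N2 bears one hydrogen and links two carbons. On one side stands C3, the carbonyl carbon of the acetyl group, which bears a methyl group and a doubly bonded oxygen. On the other side stands C8, a carbon with four single bonds: to N2, to the hydroxyl oxygen O1, to the oxygen of a methoxy group, and to one hydrogen. O1 bears a hydrogen, and in the reactant it has no bond to C3; the two are linked only through C8 and N2. In the step, C3-O1 forms, N2-C3 breaks and C8-O1 breaks, while C8-N2 rises to a double bond. The new bond at C3 gives acetic acid, with O1 as its hydroxyl oxygen. The new double bond gives methyl formimidate, in which C8 bears the methoxy group and a hydrogen and N2 bears a hydrogen. In this class one molecule passes through the saddle point; its barriers here are measured from the minimum at the reactant end of the path, at B3LYP-D3(BJ)/def2-SVP, gas phase, on that level's own geometries and harmonic frequencies. Zero-point energy is what a molecule's vibrations keep at absolute zero; a barrier takes in its change from starting point to saddle point. The electronic barrier of this step, 61.4 kcal/mol, becomes 59.3 kcal/mol with zero-point energy: the correction amounts to -2.1 kcal/mol. 134 steps of the class are counted: their median correction is -3.2 kcal/mol, and four of five run from -4.0 kcal/mol to -2.3 kcal/mol; this step's correction lies over that range. For a further step of the class: its electronic barrier less 3.2 kcal/mol, margin 0.9 kcal/mol: enough in at least four of five counted steps. Applied here the rule yields 58.2 kcal/mol, the calculation 59.3 kcal/mol; that leaves 1.1 kcal/mol, which is outside the margin.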